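Two bonds have to be made in `COC(=O)[N:5]=[N+:3]=[N-:4].C[C:9]#[C:7]C1OCCO1>>COC(=O)[n:5]1[n:3][n:4][c:7](C2OCCO2)[c:9]1C`: N5-C9 and N4-C7 form. No bond is drawn as breaking. The step drawn here, read from left to right, is a 1,3-dipolar cycloaddition of an azide to an alkyne.

On the left stands the azide, a chain of three nitrogen atoms. N5 carries the ester group, N3 stands in the middle and N4 ends the chain. As drawn, N3 bears the positive formal charge and N4 the negative one. N3-N4 is the link between the middle of the chain and its end. Beside the azide stands the alkyne, whose triple bond is C9-C7. C9 carries a methyl group and C7 carries a dioxolane ring, which is drawn alike on both sides of the arrow. In the product on the right, N5 is bonded to C9 and N4 to C7, so the three nitrogen atoms and the two alkyne carbons close a ring. The new ring has five members. The end of the azide that holds the ester group is paired with the carbon that holds the methyl group, and the ester group and the methyl group stand on neighbouring ring atoms.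

From here on, the level is B3LYP-D3(BJ)/def2-SVP in the gas phase, the energies are given in electronic energy and a barrier is counted from the complex of the two partners, unless something else is named. For the bonds, the charges are IAO charges and the bond orders are of Wiberg's kind, in the IAO basis. The pairs of atoms to look at are N5 with C9 and N4 with C7. How far apart do they stand near the opening of the stretch in which the bonds change? 2% of the way along the stretch of the path in which the bonds change, the electronic energy at B3LYP-D3(BJ)/def2-SVP in the gas phase lies 17.9 kcal/mol above the complex of the two partners; N5-C9 measures 2.50 Å (bond order 0.06), N4-C7 measures 2.51 Å (0.07).

Where on this stretch does the transition state lie? The transition state is reached at 29% of the stretch of the path in which the bonds change.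

What do N5-C9 and N4-C7 measure at that point? 29% of the way along the stretch of the path in which the bonds change, the electronic energy at B3LYP-D3(BJ)/def2-SVP in the gas phase lies 22.6 kcal/mol above the complex of the two partners; N5-C9 measures 2.29 Å (bond order 0.22), N4-C7 measures 2.12 Å (0.31).

How high is this transition state? The calculation gives a 22.6 kcal/mol barrier above the complex of the two partners, in electronic energy at B3LYP-D3(BJ)/def2-SVP in the gas phase. Beside that value it also has a 26.0 kcal/mol barrier above the complex of the two partners, in electronic energy at ωB97M-V/def2-TZVP//B3LYP-D3(BJ)/def2-SVP in the gas phase.

How far have the two forming bonds come at the transition state? The two forming bonds have made 21% of their change in bond order at the transition state, on average: by that measure (under 40% early, over 60% late) it is early; where it lies on the way, in per cent of the stretch, is another measure.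

The path has a single stage. What do N5-C9 and N4-C7 measure close to the end of the stretch in which the bonds change? 98% of the way along the stretch of the path in which the bonds change, the electronic energy at B3LYP-D3(BJ)/def2-SVP in the gas phase lies 33.6 kcal/mol below the complex of the two partners; N5-C9 measures 1.49 Å (bond order 1.10), N4-C7 measures 1.39 Å (1.22). At 98% of that stretch the path is not yet at its end: the energy there lies 26.9 kcal/mol above the minimum at the product end of the path. In the calculation, the step has a reaction energy that comes to -60.5 kcal/mol between the minima at the two ends of the path, in electronic energy at B3LYP-D3(BJ)/def2-SVP in the gas phase.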